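`C[CH:9](C)[CH3:5].N[CH:8]=[O:6]`

The bonds that change lie in a ring of six atoms at the saddle point: C9, H9, C8, O6, H5 and C5. The whole step is `C[CH:9](C)[CH3:5].N[CH:8]=[O:6]>>C[C:9](C)=[CH2:5].N[CH2:8][OH:6]`. The alkane `C[CH:9](C)[CH3:5]` hands over two hydrogen atoms from neighbouring carbons, and the amide `N[CH:8]=[O:6]` takes them up across its carbonyl group. Read from the drawn structures, C9-H9 breaks and H9-C8 forms, so that the hydrogen of the tertiary carbon ends on the carbonyl carbon. On the other side of the ring, C5-H5 breaks and H5-O6 forms, which places the methyl hydrogen on oxygen. Between the two carbons that give up hydrogen, C9-C5 rises to a double bond, and the alkene `C=C(C)C` is left. In the amide, C8-O6 drops to a single bond, and the amino alcohol `NCO` results. Four bonds to hydrogen are thus exchanged, and two bonds between heavy atoms change their order, within one step.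

The structures say which bonds change; they give no height for the saddle point. How high is the barrier, and how does the number move when the same stationary points are evaluated with other functionals and another basis set? A convention comes in here: what follows is electronic energy at B3LYP-D3(BJ)/def2-SVP in the gas phase wherever nothing else is named, with each barrier counted from the separated molecules. The calculation gives a 56.9 kcal/mol barrier in electronic energy above the separated molecules at B3LYP-D3(BJ)/def2-SVP in the gas phase. The two sides of the step are separated by a reaction energy of 32.1 kcal/mol in electronic energy between the separate, relaxed molecules of the two sides at B3LYP-D3(BJ)/def2-SVP in the gas phase.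

The optimised structures stay as they are throughout what comes next. The calculation then gives a 62.1 kcal/mol barrier in electronic energy above the separated molecules at B3LYP/def2-SVP//B3LYP-D3(BJ)/def2-SVP in the gas phase, and going from B3LYP-D3(BJ)/def2-SVP to B3LYP/def2-SVP//B3LYP-D3(BJ)/def2-SVP, in electronic energy in the gas phase, raises the barrier, counted from the separated molecules, by 5.2 kcal/mol. The accompanying result for the two sides is a reaction energy of 31.7 kcal/mol in electronic energy between the separate, relaxed molecules of the two sides at B3LYP/def2-SVP//B3LYP-D3(BJ)/def2-SVP in the gas phase.

Next come a different functional and a different basis set. Here the calculation gives a 62.1 kcal/mol barrier in electronic energy above the separated molecules at M06-2X/def2-TZVP//B3LYP-D3(BJ)/def2-SVP in the gas phase, and going from B3LYP-D3(BJ)/def2-SVP to M06-2X/def2-TZVP//B3LYP-D3(BJ)/def2-SVP, in electronic energy in the gas phase, raises the barrier, counted from the separated molecules, by 5.1 kcal/mol. For the two sides it gives a reaction energy of 26.4 kcal/mol in electronic energy between the separate, relaxed molecules of the two sides at M06-2X/def2-TZVP//B3LYP-D3(BJ)/def2-SVP in the gas phase.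

The remaining functional uses that same basis set. The calculation gives a 63.7 kcal/mol barrier in electronic energy above the separated molecules at ωB97M-V/def2-TZVP//B3LYP-D3(BJ)/def2-SVP in the gas phase, and going from B3LYP-D3(BJ)/def2-SVP to ωB97M-V/def2-TZVP//B3LYP-D3(BJ)/def2-SVP, in electronic energy in the gas phase, raises the barrier, counted from the separated molecules, by 6.8 kcal/mol. For the two sides of the step it gives a reaction energy of 28.2 kcal/mol in electronic energy between the separate, relaxed molecules of the two sides at ωB97M-V/def2-TZVP//B3LYP-D3(BJ)/def2-SVP in the gas phase.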